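Question: for the rearrangement of `C/C(=C\N)OC=O` to `C[C@@]1(CN)OC1=O`, how high is the barrier, how long are the changing bonds at the saddle point, and where on the path does the saddle point lie?

The forecaster could see the two drawn structures, the list of bonds that change, the level of theory and the medium. It could see no energy, no optimised geometry and no bond order. The labelled reaction is `C/[C:4](O[CH:5]=O)=[CH:7]\N>>C[C@@:4]1([CH2:7]N)O[C:5]1=O`. In the reactant, C5 is the carbon of a formate group and carries H5. An oxygen atom joins C5 to C4. C4 bears a methyl group and is drawn with a double bond to C7, which carries the amino group. In the product, C4, the oxygen atom and C5 make up a ring of three atoms, and C7 has become a methylene carbon next to nitrogen. Reading one drawing against the other, C5-H5 breaks, C7-H5 forms and C4-C5 forms, while C4-C7 drops to a single bond. The reacting atoms C4, C5, C7 and H5 form a ring of four atoms at the transition state.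

From these drawings the forecaster reasoned that the hydrogen would travel as a hydride while the small ring closes in the same step. It expected the four reacting atoms to be awkward to bring together in an extended enol formate. The forecaster argued that the amino group should make C7 a poor place to receive a hydride. It also expected the product to give up the conjugation of the reactant and to be costly as a small ring, so that the reaction should run against the energy. On the barrier, the forecaster concluded that a hydride shift joined to such a ring closure should cost more than an ordinary pericyclic step. On the position, the forecaster inferred that the saddle point should look like the product. For the geometry, it pictured a new carbon-carbon bond that would still be long but already bonding. The formyl carbon-hydrogen bond should, in the forecaster's view, be stretched beyond its normal length.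

Now the calculated structure, beginning with the geometry. For the ring-closing bond, the optimised saddle point has a C4-C5 distance of 1.49 Å at the transition state, to be set beside a C4-C5 distance of 1.46 Å at the product end of the path. The blind forecast of 1.95 Å for C4-C5 at the transition state is 0.46 Å longer than the calculated value. The bond from which the hydrogen departs starts from a C5-H5 distance of 1.11 Å at the reactant end of the path and the saddle point shows a C5-H5 distance of 1.31 Å at the transition state. On this length, the forecast of 1.40 Å for C5-H5 is 0.09 Å longer than the calculated value and counts as a hit. The hydrogen's new partner is found with a C7-H5 distance of 1.69 Å. The saddle point is characterised by a single imaginary frequency of 1202i cm-1. Within that mode, of the stretching of the three forming and breaking bonds in the imaginary mode, C7-H5 makes up 59%, and of the stretching of the three forming and breaking bonds in the imaginary mode, C4-C5 makes up 1%.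

How far has each bond come? A word on definitions: bond orders are Wiberg bond orders in the IAO basis and charges are IAO charges, at B3LYP-D3(BJ)/def2-SVP. For the ring closure, C4-C5 has made 89% of its change in bond order at the transition state. For the two bonds to hydrogen, C5-H5 has made 39% of its change in bond order, and C7-H5 has made 30% of its change in bond order. As for the sequence, along the path C4-C5 changes before C5-H5, and along the path C5-H5 and C7-H5 change together. Over all three, the three forming and breaking bonds have made 52% of their change in bond order on average at the transition state. Concerning the place of the saddle point on the path: the blind forecast that the transition state would be late does not hold: the transition state is central.

The energy comes next, and its convention is this: barriers are counted from the minimum at the reactant end of the path; unless something else is named they are given in electronic energy, in the gas phase, at M06-2X/def2-TZVP//B3LYP-D3(BJ)/def2-SVP. Between the two ends the calculation finds a reaction energy in electronic energy between the minima at the two ends of the path at M06-2X/def2-TZVP//B3LYP-D3(BJ)/def2-SVP in the gas phase that comes to 12.9 kcal/mol. The climb to the saddle point is a barrier in electronic energy above the minimum at the reactant end of the path at M06-2X/def2-TZVP//B3LYP-D3(BJ)/def2-SVP in the gas phase that comes to 85.0 kcal/mol. Set against that number, the blind forecast of 62.0 kcal/mol for the barrier in electronic energy above the minimum at the reactant end of the path at M06-2X/def2-TZVP//B3LYP-D3(BJ)/def2-SVP in the gas phase lies 23.0 kcal/mol under the calculated value.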